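`CC[C:8]#[CH:2].Cl[B:3](Cl)[Cl:6]`

An ethyl group sits on C8 and a hydrogen on C2, the two carbons of the triple bond, and three chlorine atoms sit on B3, among them Cl6, in `CC[C:8]#[CH:2].Cl[B:3](Cl)[Cl:6]>>CC/[C:8](=[CH:2]/[Cl:6])[B:3](Cl)Cl`. The step drawn here, read from left to right, is a haloboration of an alkyne, boron and the halogen adding to one side over four centres. The alkyne is a terminal one, with its triple bond C8-C2 at the end of a four-carbon chain. Boron trichloride has B3 bonded to chlorine alone and carries no fourth group. Two bonds form, C8-B3 and C2-Cl6, and one breaks, B3-Cl6. C8-C2 drops to a double bond. In the product C8 bears the ethyl group and a dichloroboryl group, C2 bears Cl6 and its hydrogen, and B3 and Cl6 stand on the same side of the new double bond, with the ethyl group across from Cl6. The two barriers told here count from the separated molecules; in this class two molecules meet at the saddle point; all at B3LYP-D3(BJ)/def2-SVP, geometries and harmonic frequencies too, as ideal gases at 298.15 K and 1 atm each. To the electronic barrier are added the changes in zero-point energy and thermal enthalpy and the entropy term, which is minus the temperature times the change in entropy. The electronic barrier of this step, 13.5 kcal/mol, becomes 25.6 kcal/mol in free energy: the correction amounts to +12.1 kcal/mol. Taken alone the entropy term amounts to +11.9 kcal/mol; joining two freely moving molecules into one unit at the saddle point trades translation and rotation for vibration. +12.3 kcal/mol is the median correction over 59 of the class's steps, and +10.4 kcal/mol to +13.9 kcal/mol holds four in five of them; the step told here lies inside that range. To estimate a further step of this class, add 12.3 kcal/mol to its electronic barrier and expect to be within 1.9 kcal/mol, as for at least four in five counted steps. The rule's answer for this step is 25.8 kcal/mol, the calculated barrier 25.6 kcal/mol; they part by 0.2 kcal/mol: inside the margin.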